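`C[N-:1][N+:4]#[C:2]C(F)(F)F.C[C:7](C)=[CH2:9]`

At first sight of the two structures the forecaster reasoned that N1 should be a nucleophilic terminus and that C2 should be an electrophilic one. The step drawn here, read from left to right, is a 1,3-dipolar cycloaddition of a nitrile imine to an alkene. Partner A is `C[N-:1][N+:4]#[C:2]C(F)(F)F`, which bears N1, C2 and N4, and partner B is `[CH2:9]=[C:7](C)C`, which bears C7 and C9. In partner A, N1 carries a methyl group and a formal negative charge, N4 carries a formal positive charge, and a triple bond joins N4 to C2, which bears the trifluoromethyl group. In partner B, a double bond joins C7, which bears two methyl groups, to C9, the methylene end. Two bonds form, C2-C7 and N1-C9. The drawn triple bond C2-N4 becomes a double bond, and C7-C9 drops to a single bond. The product holds a ring of five atoms: N1, N4, C2, C7 and C9.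

The forecaster expected the two methyl groups on C7 and the trifluoromethyl group on C2 to hold those two carbons apart at the transition state and to raise the barrier. It reasoned that the same methyl groups would push electron density into the double bond. It took that to make C9 the natural site of attack for the negatively polarized N1, probably mistakenly, since such donation makes C9 the nucleophilic end of the alkene, and it reasoned that C7 should stabilize any positive character that builds up there. The forecaster therefore expected N1-C9 to be the tighter contact at the transition state and C2-C7 to stay the looser one. For the barrier the forecaster reasoned that nitrile imines should be reactive dipoles and that the trifluoromethyl group should lower the acceptor orbital of the dipole, which would suit the alkene. It also reasoned that forming the carbon-carbon bond and losing the linear conjugation of the dipole would cost energy. The forecaster pictured one bond substantially formed and the other still loose, and it concluded that the transition state should sit midway between reactants and product.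

Now the path itself. The path has a single stage. Next, the energies. Barriers are counted from the complex of the two partners; unless something else is named they are given in electronic energy, in the gas phase, at ωB97M-V/def2-TZVP//B3LYP-D3(BJ)/def2-SVP. For this step the calculation gives a barrier in electronic energy above the complex of the two partners at ωB97M-V/def2-TZVP//B3LYP-D3(BJ)/def2-SVP in the gas phase that comes to 13.1 kcal/mol. The blind forecast of 17.0 kcal/mol for the barrier in electronic energy above the complex of the two partners at ωB97M-V/def2-TZVP//B3LYP-D3(BJ)/def2-SVP in the gas phase was 3.9 kcal/mol too high. The full step comes to a -69.3 kcal/mol reaction energy in electronic energy between the minima at the two ends of the path at ωB97M-V/def2-TZVP//B3LYP-D3(BJ)/def2-SVP in the gas phase.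

The geometry of the saddle point comes next. The optimised structure has a C2-C7 distance of 2.36 Å at the transition state, and the path runs on to a C2-C7 distance of 1.53 Å at the product end of the path. The blind forecast of 2.45 Å for C2-C7 at the transition state was 0.09 Å too long, which counts as a hit. For the other new bond the same structure has an N1-C9 distance of 2.42 Å, and the ring closes with an N1-C9 distance of 1.46 Å at the product end of the path. The blind forecast of 2.10 Å for N1-C9 at the transition state was 0.32 Å too short. The guess that N1-C9 would be the tighter contact does not hold: at the transition state it is slightly longer than C2-C7.

The bond orders are of Wiberg's kind, in the IAO basis and the charges are IAO charges, at B3LYP-D3(BJ)/def2-SVP. Charge between the partners is the first thing to read on this scale. Partner A has taken up 0.03 e of charge at the transition state, and partner B has given up 0.03 e of charge at the transition state. The three bonds of the starting partners show a bond order of 1.99 for C2-N4 at the transition state, a bond order of 1.65 for C7-C9 and a bond order of 1.52 for N1-N4. How far have the new bonds come? The bond order of C2-C7 at the transition state, 0.23, and that of N1-C9, 0.21, are about the same. C2-C7 has made 24% of its change in bond order at the transition state, and N1-C9 has made 22% of its change in bond order. On average the two forming bonds stand at 23% of their change in bond order. The blind forecast that the transition state would be central does not hold: this is an early transition state.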